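The reaction `CC(C)/[CH:8]=[S+:5]/[O-:2].CN(C)C(=O)[CH:7]=[CH2:9]>>CC(C)[C@H:8]1[S:5][O:2][C@H:7](C(=O)N(C)C)[CH2:9]1` joins `CC(C)/[CH:8]=[S+:5]/[O-:2]`, which carries an isopropyl group on C8, to `[CH2:9]=[CH:7]C(=O)N(C)C`, whose amide group sits on C7 and whose C9 is a methylene end. Two bonds form, C8-C9 and O2-C7, and the ring of the product has five atoms: C8, S5, O2, C7 and C9. C8-S5 drops to a single bond, and C9-C7 drops to a single bond. In the second member, with the partner `[CH2:9]=[CH:7]C(=O)NC`, one methyl on the amide nitrogen is replaced by hydrogen. The change lies in the group on C7, an atom that gains a bond; the nitrogen stands two bonds from C7 and takes part in no bond change.

The forecaster reasoned that two methyls on nitrogen would push electron density into the carbonyl and weaken its conjugation with the alkene. Such an alkene should be a weaker acceptor for the occupied orbital of the dipole, and the addition should be slower. The methylcarbamoyl alkene was expected to stay planar and well conjugated. Its amide hydrogen might offer a weak electrostatic contact to the approaching O2. The forecaster concluded that the methylcarbamoyl member would have the lower barrier, by a gap that it estimated.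

Unless something else is named, an energy here is an electronic energy at ωB97M-V/def2-TZVP on geometries from B3LYP-D3(BJ)/def2-SVP in the gas phase, and a barrier is counted from the separated molecules. Each member's transition state is the exo one; the endo paths are not compared here. The blind forecast that the methylcarbamoyl member would have the lower barrier does not hold: the barrier in electronic energy above the separated molecules at ωB97M-V/def2-TZVP//B3LYP-D3(BJ)/def2-SVP in the gas phase for the dimethylcarbamoyl member, 13.4 kcal/mol, is lower than that for the methylcarbamoyl member, 14.9 kcal/mol. On the size of the gap, the blind forecast of 1.5 kcal/mol for the gap by which the methylcarbamoyl member would lie below the other, both barriers taken in electronic energy above the separated molecules at ωB97M-V/def2-TZVP//B3LYP-D3(BJ)/def2-SVP in the gas phase, came out 3.0 kcal/mol too large. Read from one member to the other, the barrier in electronic energy above the separated molecules at ωB97M-V/def2-TZVP//B3LYP-D3(BJ)/def2-SVP in the gas phase of the methylcarbamoyl member lies 1.5 kcal/mol above that of the dimethylcarbamoyl member.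

Now the transition states. The bond orders are of Wiberg's kind, in the IAO basis, at B3LYP-D3(BJ)/def2-SVP. The changed group stands on C7. The bond to ask about next is O2-C7, and then C8-C9. For these two bonds, the two members are about the same in the C8-C9 distance, the O2-C7 distance, the share of its change in bond order that C8-C9 has made and the share of its change in bond order that O2-C7 has made, all at the transition state. Turning to the two forming bonds within each member, C8-C9 is further along than O2-C7 at the transition state of the dimethylcarbamoyl member, and at the transition state of the methylcarbamoyl member, C8-C9 is further along than O2-C7. As to the place on the path, the transition state is early in both members. At the end of the step, the reaction energy in electronic energy between the separate, relaxed molecules of the two sides at ωB97M-V/def2-TZVP//B3LYP-D3(BJ)/def2-SVP in the gas phase for the dimethylcarbamoyl member, -38.2 kcal/mol, is higher than that for the methylcarbamoyl member, -39.3 kcal/mol. For the method that produced the geometries, the barrier in electronic energy above the separated molecules at B3LYP-D3(BJ)/def2-SVP in the gas phase for the dimethylcarbamoyl member, 1.2 kcal/mol, is lower than that for the methylcarbamoyl member, 3.1 kcal/mol.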